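`C[B:1](C)[O:7][C:3](c1cccc(C#N)c1)=[CH2:4].[CH2:6]=[O:5]`

Two methyl groups on B1, a benzene ring with a meta cyano group on C3, and hydrogens alone on C4 and C6: that is what the reacting atoms carry in `C[B:1](C)[O:7][C:3](c1cccc(C#N)c1)=[CH2:4].[CH2:6]=[O:5]>>C[B:1](C)[O:5][CH2:6][CH2:4][C:3](c1cccc(C#N)c1)=[O:7]`. The step drawn here, read from left to right, is an aldol addition of a boron enolate to an aldehyde over a ring of six in which boron passes from the enolate's oxygen to the aldehyde's.

The left side holds two molecules. The first is the enolate `C[B:1](C)[O:7][C:3](c1cccc(C#N)c1)=[CH2:4]`, in which O7 bridges B1 and C3 and a double bond joins C3 to the methylene end C4. The second is formaldehyde, `[CH2:6]=[O:5]`, the plainest aldehyde, with C6 double-bonded to O5. The right side holds one molecule, `C[B:1](C)[O:5][CH2:6][CH2:4][C:3](c1cccc(C#N)c1)=[O:7]`, with a ketone at C3 and the boron-bearing oxygen O5 two methylene carbons away from that ketone carbon.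

Two bonds are new on the product side. C4-C6 joins the methylene end of the enolate to the aldehyde carbon, and B1-O5 puts boron on the aldehyde oxygen. One bond is gone: O7-B1 breaks. The drawing also changes three bonds between single and double. C3-O7 rises to a double bond, C4-C3 drops to a single bond, and O5-C6 drops to a single bond. O7 starts between boron and carbon and ends as the ketone oxygen, bonded to C3 alone. O5 starts bonded to C6 alone and ends between C6 and B1. The ring of six runs B1, O7, C3, C4, C6, O5, and at the transition state it has the chair shape.

Each reaction energy is the difference between the separate, relaxed molecules of the two sides: what the product side has, less what the reactant side has; throughout this class two molecules become one; the level is B3LYP-D3(BJ)/def2-SVP in the gas phase, for geometries and harmonic frequencies too; free energies are for ideal gases at 298.15 K, each species at 1 atm; the entropy term of a correction is minus that temperature times the change of entropy, so a loss of entropy gives it a plus sign. The electronic reaction energy of this step, -36.4 kcal/mol, becomes -19.7 kcal/mol in free energy: the correction amounts to +16.7 kcal/mol. The entropy term alone comes to +12.9 kcal/mol: the product is one molecule where two moved and turned freely, and that motion is now vibration; beside the entropy term stands +3.8 kcal/mol of zero-point energy and thermal enthalpy. Across all classes, over 30,148 computed steps in which two molecules become one (none larger than 28 non-hydrogen atoms), the middle one of the corrections is +18.1 kcal/mol; four in five stay between +16.0 kcal/mol and +19.8 kcal/mol; where no class is known, the rule by the count of molecules serves: add 18.1 kcal/mol to the electronic reaction energy and keep a margin of 2.1 kcal/mol. That margin comes from the classes counted, most of them cycloadditions, and does not hold for every class: many steps that join two molecules add only about 15 kcal/mol. Among 70 counted steps of this class the median correction is +16.3 kcal/mol; +15.0 kcal/mol to +16.9 kcal/mol holds four in five; this step's own correction lies inside that range. With the class known, add 16.3 kcal/mol to a further step's electronic reaction energy to get the one in free energy, with a margin of 1.3 kcal/mol, and at least four in five of the counted corrections lie that near the median; such a margin covers the correction alone and says nothing of how accurate either reaction energy is. For this step the count of molecules alone leads to -18.3 kcal/mol, the calculation to -19.7 kcal/mol: a gap of 1.4 kcal/mol, inside the count's margin of 2.1 kcal/mol. By the class's rule the estimate is -36.4 kcal/mol plus 16.3 kcal/mol, or -20.1 kcal/mol: a gap of 0.4 kcal/mol to the computed -19.7 kcal/mol, inside that rule's margin of 1.3 kcal/mol; the nearer estimate is the class's.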